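The groups on and next to the reacting atoms can be read off the reaction as drawn, `CCC/C(C)=[C:9]1\[CH2:1][C:2](=O)[O:6]1>>CCCC(C)=[C:9]=[O:6].O=[C:2]=[CH2:1]`. The step drawn here, read from left to right, is a [2+2] cycloreversion of a 4-alkylidene beta-lactone to two ketenes. The reactant is a lactone with a four-membered ring of C9, C1, C2 and O6. C1 is a methylene carbon with two hydrogens, bonded to C9 and to C2. C2 is the carbonyl carbon of the lactone, and it carries an exocyclic oxygen. O6 is the ring oxygen, bonded to C2 and to C9. C9 has no hydrogen: it carries an exocyclic double bond to a carbon that bears a methyl group and a propyl group. Two bonds break, C1-C9 and C2-O6. C1-C2 rises to a double bond, and O6-C9 rises to a double bond. O6 ends up bonded to C9 alone, in a ketene whose terminal carbon bears the methyl and propyl groups. C1 and C2 make up the other ketene, the parent compound, with an unsubstituted methylene end at C1.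

Every barrier is taken from the reactant at its lowest located minimum; the barriers told here are electronic energies, all at B3LYP-D3(BJ)/def2-SVP; a solvent model enters by single points alone, on the geometries optimised in the gas phase. This step's barrier stands at 52.0 kcal/mol in the gas phase and at 46.9 kcal/mol in a conductor-like polarizable continuum model of acetonitrile: the change of medium shifts the barrier by -5.1 kcal/mol. With 55 steps of this class counted, a median shift of -4.7 kcal/mol is found, and a span of -7.1 kcal/mol to -2.9 kcal/mol for eight of ten; this step belongs to those counted and lies within that span. With a further step of the class in view, the barrier in the conductor-like model of acetonitrile is estimated as the one in the gas phase less 4.7 kcal/mol; the margin that goes with the estimate is 2.4 kcal/mol, the farthest that the span runs from its median; such a margin leaves the continuum model's own error aside; with 2.4 kcal/mol of margin on 4.7 kcal/mol, eight cases of ten share the sign of the shift, while its size runs from -7.1 kcal/mol to -2.9 kcal/mol. Carried out on this step, the rule gives 52.0 kcal/mol less 4.7 kcal/mol, that is 47.3 kcal/mol; in the conductor-like model of acetonitrile the calculation finds 46.9 kcal/mol, a distance of 0.4 kcal/mol, inside the margin; the barrier in the gas phase, left as it is, lies 5.1 kcal/mol from the value computed in the conductor-like model of acetonitrile.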